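What does this step do to a molecule with a methyl group on oxygen, and how high is its barrier?

Two bonds have to be looked at in `[H]/N=C(\C)[N:3](N)[O:4][CH3:1]>>[H]/N=C(\C)[N+:3](N)([O-:4])[CH3:1]`: C1-N3, to be made, and C1-O4, to be broken. What changes in this step is this: a carbon-nitrogen bond forms and a carbon-oxygen bond breaks; the class of this step holds steps that start from one molecule, taken from two public data sets and computed anew, that share one pattern of such changes with it. In the steps of one class the same bonds change and the same ones share an atom; the members have at most 10 non-hydrogen atoms.

Start with the reactant, one open-chain molecule. N3 stands at its centre with three single bonds: to O4, to an amino nitrogen and to a carbon. That carbon bears a methyl group and a double bond to a nitrogen with one hydrogen on it. O4 carries two single bonds, one to N3 and one to C1. C1 is the carbon of a methyl group, with three hydrogens and O4 as its only neighbours. In the reactant N3 and C1 are joined through O4 alone, and neither N3 nor O4 has a formal charge. The methyl group at C1 is the one that changes its partner: C1-O4 breaks and C1-N3 forms, within one molecule and with no second reactant. The product has the new C1-N3 bond. N3 now bears a formal positive charge, and O4, bonded to N3 alone, bears a formal negative charge.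

Both barriers count from the minimum at the reactant end of the path, at B3LYP-D3(BJ)/def2-SVP in the gas phase, with geometries and harmonic frequencies of that level; in this class one molecule passes through the saddle point. Zero-point energy is what a molecule's vibrations keep at absolute zero; a barrier takes in its change from starting point to saddle point. This step's barrier: 76.5 kcal/mol in electronic energy, 74.4 kcal/mol with zero-point energy; the correction is -2.1 kcal/mol. Over 111 counted steps of the class: a median correction of -1.9 kcal/mol, -2.2 kcal/mol to -1.4 kcal/mol for four in five; this step's correction lies inside that range. To estimate a further step of this class, take 1.9 kcal/mol off its electronic barrier and expect to be within 0.5 kcal/mol, as for at least four in five counted steps. Applied here the rule yields 74.6 kcal/mol, the calculation 74.4 kcal/mol; that leaves 0.2 kcal/mol, which is inside the margin.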